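`COc1ccccc1C[C:2]#[CH:5].C[S:4][OH:8]`

Two bonds have to be made, C5-H8 and C2-S4, and one has to be broken, O8-H8, in `COc1ccccc1C[C:2]#[CH:5].C[S:4][OH:8]>>COc1ccccc1C[C:2](=[CH2:5])[S@@:4](C)=[O:8]`. As drawn, from left to right, this step is a syn addition of a sulfenic acid to an alkyne over five centres, giving the vinyl sulfoxide. On the left stands a terminal alkyne: a benzene ring with a methoxy group and, on the neighbouring ring carbon, a methylene group that carries the triple bond. C2 is the alkyne carbon joined to that methylene group, and C5 is the end carbon with its one hydrogen. The partner is the sulfenic acid: S4 bears a methyl group and O8, and O8 bears H8. On the right stands one molecule, the vinyl sulfoxide. H8 passes from O8 to C5, which now carries two hydrogens as the end of the alkene. C2 now bears S4 beside the methylene group, and the triple bond C5-C2 of the alkyne is drawn as a double bond. S4 now bears three groups: the methyl group, C2 and O8, with O8 joined to it by a double bond as drawn. S4 is a stereocentre, and the product is drawn as one of its two mirror forms. Each reaction energy is taken between the separate, relaxed molecules of the two sides; all energies are electronic energies in the gas phase; only the level of the energy changes: the geometries are those of B3LYP-D3(BJ)/def2-SVP. For this step the calculation gives a reaction energy of -19.3 kcal/mol at B3LYP/def2-SVP and of -28.9 kcal/mol at B3LYP-D3(BJ)/def2-SVP; that is a shift of -9.6 kcal/mol. Within the class, over 289 counted steps, the median shift is -7.2 kcal/mol and eight of ten fall between -9.7 kcal/mol and -5.6 kcal/mol; this step, one of those counted, lies inside that span. As to a further step of the class, the reaction energy at B3LYP-D3(BJ)/def2-SVP is estimated as the one at B3LYP/def2-SVP less 7.2 kcal/mol; the margin is 2.5 kcal/mol (how far the span above reaches from its median); the margin tells how well the one level can stand in for the other in this class, not how accurate either is. Worked on this step, -19.3 kcal/mol less 7.2 kcal/mol makes -26.5 kcal/mol; the value computed at B3LYP-D3(BJ)/def2-SVP is -28.9 kcal/mol; 2.4 kcal/mol apart, inside the margin.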